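Here is your molecule: `[c:6]1([NH:3][C:7](=[O:1])[CH2:5][CH3:8])[cH:4]cc(-c2n(C3CCCCC3)c3c(n2)cc(C(F)(F)F)cc3)cc1`. Put your finger on the trifluoromethyl group, on the benzene half of the benzimidazole. Pass the cyclohexyl ring on the imidazole nitrogen, then step from the imidazole carbon onto the second benzene ring. Directly across that ring you reach C6, bonded to C4 and to N3. N3 holds H3 and joins C7, the carbonyl carbon, which carries O1 and the ethyl group C5-C8. Which bond turns? It is C7-N3. No bond forms or breaks: this is a turn about the bond from carbon to nitrogen of an N-aryl amide. C6 and H3 trade places: C6 is on the side of O1 in the form it leaves, H3 in the form it reaches. Both energies and geometries come from a neural network potential named OrbMol v2.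

Given the drawing, the kind of step and a note on the starting form, and no number, the forecaster read C7-N3 as an amide bond with partial double character, the lone pair on N3 flowing into the carbonyl. The start looked like the familiar trans secondary amide, with the ring able to lie almost in the amide plane and an ortho hydrogen making a weak contact with O1. The other form, the forecaster reasoned, pushed the ring toward the ethyl group, which cost steric strain, forced the ring to twist and gave up that contact and some conjugation. Getting over the top meant breaking the amide resonance at a perpendicular geometry, with N3 pyramidalising, a costly step in simple alkyl amides. Here, though, the ring already competed for the lone pair, made electron-poor by the benzimidazole and its trifluoromethyl group, so the forecaster judged the ground-state resonance weaker and the barrier lower, with the saddle still able to interact with the ring. The cyclohexyl and the remote rings seemed to matter little, and the axis was pictured stretching toward a single bond between a carbonyl carbon and an amine nitrogen.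

What did the calculation find? Barriers count from the starting minimum, as gas-phase electronic energy, unless said otherwise. The crossing passes through a saddle point 14.9 kcal/mol above the start in electronic energy. The barrier rests on a single starting conformer. The guess for the barrier in electronic energy, 16.5 kcal/mol, lay 1.6 kcal/mol too high. You pay 14.5 kcal/mol as the free energy of activation at 298 K and one atmosphere (low modes after Grimme).

Where does the turn end? The second minimum sits 3.5 kcal/mol above the first in electronic energy. The forecast of 3.0 kcal/mol for end minus start in electronic energy turned out 0.5 kcal/mol too low. In free energy at 298 K, end minus start is 3.9 kcal/mol. The second minimum then faces 11.4 kcal/mol in electronic energy for the reverse step. OrbMol v2 was fitted to ωB97M-V in def2-TZVPD.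

And the axis? C7-N3 is 1.37 Å in the form it leaves, 1.45 Å in the transition state and 1.38 Å in the form it reaches. For the axis at the saddle point the forecast was 1.43 Å, 0.02 Å too short. C7-O1 is 1.21 Å in the form it leaves, 1.20 Å in the transition structure and 1.22 Å in the form it reaches.

What does N3 do at the top? At the saddle point the sum of the three bond angles at N3 comes to about 340°; it is 360° in the form it leaves and 360° in the form it reaches. At the saddle point both groups on N3 lean toward O1, one on each face of the carbonyl plane. In the form it leaves the torsion O1-C7-N3-H3 is about 175°, at the transition state 68°, in the form it reaches about 5°. The torsion angle O1-C7-N3-C6 goes from about 0° through -62° at the saddle point to about -175°.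

Does anything else turn? A turn about C5-C7 comes with the motion. The dihedral angle C8-C5-C7-O1 is about -25° in the form it leaves, 0° in the transition state and about 65° in the form it reaches. N3-C6 turns as well on the way. The twist about N3-C6 (zero when flat) reads about 30° at the saddle point, against about 15° in the form it leaves and about 50° in the form it reaches. Only one of the two paths over the top was followed.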